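A: Take the ring in `CN(C)C(=O)[C:2]1=[C:1](C(F)(F)F)[CH2:9][S:8](=O)(=O)[CH2:3]1`. C2 carries the dimethylamide group and C1 carries the trifluoromethyl group, and these two carbons share the ring's double bond.

B: And what stands next to each of them?

A: C3 is a methylene joined to C2, and C9 is a methylene joined to C1. Both methylenes are bonded to S8, which carries two oxygens. That closes a ring of five atoms: C1, C2, C3, S8 and C9.

B: Are the two methylenes alike?

A: As drawn, they differ. C9 has the carbon with the trifluoromethyl group beside it, and C3 has the carbon with the dimethylamide group beside it.

B: What is the reaction drawn for this ring?

A: The reaction as drawn is `CN(C)C(=O)[C:2]1=[C:1](C(F)(F)F)[CH2:9][S:8](=O)(=O)[CH2:3]1>>CN(C)C(=O)[C:2]([C:1](C(F)(F)F)=[CH2:9])=[CH2:3].O=[S:8]=O`.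

B: Then S8 leaves the carbon skeleton. C9-S8 breaks and C3-S8 breaks in the same step, and the sulfur goes off with both its oxygens as `O=S=O`.

A: What remains is a chain of four carbons, C3, C2, C1 and C9, and that chain is the diene `[CH2:3]=[C:2]([C:1](=[CH2:9])C(F)(F)F)C(=O)N(C)C`. C2-C3 rises to a double bond, C9-C1 rises to a double bond, and C1-C2 drops to a single bond.

B: Where do the two groups end up?

A: They stay on C2 and C1, the inner carbons of the diene, and C3 and C9 become its methylene ends.

B: Does any new bond appear between atoms that were apart?

A: The drawing has none: two bonds break, three change their order, and neither product contains a ring.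

B: How high is the barrier to this extrusion?

A: No structure was relaxed in a solvent: each number there rests on single points at the gas-phase geometries and is set against the gas phase; energies are electronic, at B3LYP-D3(BJ)/def2-SVP, the barrier counted from the minimum at the reactant end of the path; 0.5 kcal/mol or less counts as about the same. The calculation finds a barrier of 21.2 kcal/mol in the gas phase for the extrusion of sulfur dioxide.

B: In acetonitrile the conductor-like model raises the barrier by 1.3 kcal/mol and SMD raises it by 1.6 kcal/mol.

A: In toluene the conductor-like model raises the barrier by 0.8 kcal/mol and SMD raises it by 1.0 kcal/mol.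

B: Between the two solvents in the conductor-like model the barrier differs by 0.5 kcal/mol, which counts as about the same.

A: The charges are IAO charges. The labelled atoms are C1, C2, C3, C9 and S8 of the ring as drawn: C9-S8 and C3-S8 break, C9-C1 and C2-C3 rise to double bonds, and C1-C2 drops to a single bond.

B: Signs aside, the labelled atoms bear 0.66 e less charge at the transition state than at the reactant end of the path. Take 100 steps computed alike whose labelled atoms bear over 0.10 e less charge, signs aside, at the transition state: acetonitrile in the conductor-like model lowers the barrier in 31 of them, leaves it about the same in 35 and raises it in 34; this step is among the 34 with the higher barrier; in SMD acetonitrile raises this step's barrier. This step's gas-phase barrier is better taken from ωB97M-V/def2-TZVP, which on the same geometries gives 36.0 kcal/mol.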